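`N[C:9](N)=[CH:3]C[NH:8][C:2](=O)O`

The bonds to make and break lie among the atoms C2, C3, N8 and C9 of this reaction: `N[C:9](N)=[CH:3]C[NH:8][C:2](=O)O>>N[C:9](N)([C:2](=O)O)[CH:3]1C[NH:8]1`. A class here gathers steps in which the same bonds change; in this step a carbon-carbon bond forms, a carbon-nitrogen bond forms, a carbon-nitrogen bond breaks and a carbon-carbon double bond becomes a single bond; its fellow members are steps that start from one molecule, from two public data sets, recomputed here. Of a structure only the changing bonds, and which of them have an atom in common, decide on membership; 10 non-hydrogen atoms is the largest member's size.

C2-C9 forms and N8-C3 forms, N8-C2 breaks, and C9-C3 drops to a single bond. The reactant is one open-chain molecule, a carbamic acid whose nitrogen, N8, carries one hydrogen and a methylene group. That methylene group links N8 to C3, which puts one carbon between these two atoms. C3 is the alkene carbon with one hydrogen on it, and its partner C9 bears two amino groups. C2 is the carbamic acid carbon, with a carbonyl oxygen and a hydroxyl group beside N8. Along the chain, C2 reaches C9 by way of N8, the methylene carbon and C3. New in the product is a three-membered aziridine ring made of C3, N8 and the methylene carbon. C9 now bears a carboxylic acid group through C2, along with its two amino groups and the ring carbon C3. N8 now bears two ring carbons and one hydrogen.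

The geometries come from B3LYP-D3(BJ)/def2-SVP; the barriers, electronic energies in the gas phase, count from the minimum at the reactant end of the path. The barrier of this step: 86.0 kcal/mol at B3LYP/def2-SVP; 84.4 kcal/mol at B3LYP-D3(BJ)/def2-SVP; the move, -1.6 kcal/mol. The 182 steps of its class computed alike show -0.7 kcal/mol in the median for that change, eight of ten between -1.8 kcal/mol and +0.2 kcal/mol: this step lies inside that span. The class moves by -0.7 kcal/mol in the median, by less than its allowance; on a single step the median may help or not; what carries over to a next step computed alike is the barrier at B3LYP/def2-SVP plus the class's median, with an allowance of 1.1 kcal/mol, as an estimate of the barrier at B3LYP-D3(BJ)/def2-SVP: the sum lay that near in eight of ten or more of the steps counted. Taken as it is, this step's barrier at B3LYP/def2-SVP misses the one at B3LYP-D3(BJ)/def2-SVP by 1.6 kcal/mol; the sum with the median, 85.3 kcal/mol, is 0.9 kcal/mol off, within the allowance. This step is itself among the 182 steps counted.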